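What stands around the sulfur in `C[C:3]1=[CH:9][CH2:1][S:4](=O)(=O)[C@H:6]1C`? The ring has five atoms. S4 carries two oxygens and is bonded to C1 and C6. C1 is a methylene group with no other substituent. C6 bears one methyl group and one hydrogen, and it is the only stereocentre. Next to C6 stands C3, which bears a second methyl group and a double bond to C9. C9 bears one hydrogen and is joined to C1.

Which bonds change? On both paths C1-S4 and C6-S4 break, and sulfur dioxide leaves. C1-C9 rises to a double bond, C3-C6 rises to a double bond, and C9-C3 drops to a single bond.

Where, then, is the fork? It lies in the geometry of the alkene at C3-C6. The Z-alkene path starts from `CC1=CCS(=O)(=O)[C@H]1C` and gives `C=C/C(C)=C\C`, as in `C[C:3]1=[CH:9][CH2:1][S:4](=O)(=O)[C@H:6]1C>>C/[C:3]([CH:9]=[CH2:1])=[CH:6]/C.O=[S:4]=O`. The E-alkene path starts from `C[C:3]1=[CH:9][CH2:1][S:4](=O)(=O)[C@@H:6]1C`, drawn with the other configuration at C6, and gives `C=C/C(C)=C/C`, as in `C[C:3]1=[CH:9][CH2:1][S:4](=O)(=O)[C@@H:6]1C>>C/[C:3]([CH:9]=[CH2:1])=[CH:6]\C.O=[S:4]=O`. The two starting structures are mirror images, and either enantiomer can take either path.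

What should separate two paths that break the same bonds? The forecaster reasoned that the methyl group on C6 would rotate outward on the way to the E-alkene and inward on the way to the Z-alkene. An inward turn would carry that methyl group toward the interior of the forming diene and close to the inner hydrogen on C1. An outward turn would move it into open space. The forecaster argued that electronic factors should be equal on both paths. The forecaster expected that the E-alkene path would have the lower barrier. It also guessed a figure for the gap between the two barriers.

Barriers are counted from the reactant at its lowest located minimum; unless something else is named they are given in electronic energy, in the gas phase, at ωB97M-V/def2-TZVP//B3LYP-D3(BJ)/def2-SVP. Turning to the two barriers, the blind forecast that the E-alkene path would have the lower barrier holds: the barrier in electronic energy above the reactant at its lowest located minimum at ωB97M-V/def2-TZVP//B3LYP-D3(BJ)/def2-SVP in the gas phase on the Z-alkene path, 38.5 kcal/mol, is higher than that on the E-alkene path, 33.4 kcal/mol. The blind forecast of 3.0 kcal/mol for the gap by which the E-alkene path would lie below the other, both barriers taken in electronic energy above the reactant at its lowest located minimum at ωB97M-V/def2-TZVP//B3LYP-D3(BJ)/def2-SVP in the gas phase, came out 2.1 kcal/mol too small.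

How do the two paths stand against each other? The E-alkene path is favoured over the Z-alkene path, of the paths computed, and the barrier in electronic energy above the reactant at its lowest located minimum at ωB97M-V/def2-TZVP//B3LYP-D3(BJ)/def2-SVP in the gas phase of the Z-alkene path lies 5.1 kcal/mol above that of the E-alkene path.

What does each saddle point look like at the sulfur? The calculation places C1-S4 at 2.42 Å and C6-S4 at 2.17 Å at the E-alkene transition state. The other path has C1-S4 at 2.48 Å and C6-S4 at 2.18 Å at the Z-alkene transition state. Set side by side, C1-S4 at the E-alkene transition state, 2.42 Å, is shorter than that bond at the Z-alkene transition state, 2.48 Å.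

Progress in a bond is read from its order here, and bond orders are Wiberg bond orders in the IAO basis, at B3LYP-D3(BJ)/def2-SVP. How far have the two breaking bonds come? At the Z-alkene transition state, C1-S4 is further along than C6-S4. The two paths are about the same in the C6-S4 distance, the mean share of their change in bond order that the two breaking bonds have made and the synchronicity, all at the transition state.

Where does the saddle point lie along each path? The transition state is central in both paths.

What of the two product sides, with their different alkene geometry? The reaction energy in electronic energy between the separate, relaxed molecules of the two sides at ωB97M-V/def2-TZVP//B3LYP-D3(BJ)/def2-SVP in the gas phase on the E-alkene path, 19.2 kcal/mol, and that on the Z-alkene path, 19.7 kcal/mol, are about the same.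

Last comes the comparison from the method that produced the geometries. The barrier in electronic energy above the reactant at its lowest located minimum at B3LYP-D3(BJ)/def2-SVP in the gas phase on the E-alkene path, 19.8 kcal/mol, is lower than that on the Z-alkene path, 23.7 kcal/mol.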